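Look at the reaction as drawn: `CC(=O)[N-:1][N+:5](C)=[CH2:3].CNC(=O)[CH:8]=[CH2:9]>>CNC(=O)[C@@H:8]1[N:1](C(C)=O)[N:5](C)[CH2:3][CH2:9]1`. Which bonds have to be made and which broken? C3-C9 forms and N1-C8 forms, and those are the two new bonds. C3-N5 drops to a single bond, C9-C8 drops to a single bond, and each of these pairs of atoms stays joined. As drawn, from left to right, this step is a 1,3-dipolar cycloaddition of an azomethine imine to an alkene.

What are you looking at, molecule by molecule? Start with the azomethine imine, `CC(=O)[N-:1][N+:5](C)=[CH2:3]`. Read it from the left: an acetyl group sits on N1, and N1 carries the formal negative charge. N1 is bonded to N5, which carries the formal positive charge and a methyl group. N5 is joined by a double bond to C3, and C3 is a methylene end. Three atoms, N1, N5 and C3, make up the reacting stretch of this molecule, and N1 and C3 are the two ends that take up new bonds.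

Now the alkene, `CNC(=O)[CH:8]=[CH2:9]`. What hangs on its double bond? C9 is a bare methylene end. C8 carries one hydrogen and the carbonyl carbon of a methylamide group. The amide nitrogen, with its methyl group and its hydrogen, stands two bonds away from C8.

Which end goes to which? C3 takes C9, methylene to methylene, and N1 takes C8. The nitrogen with the acetyl group thus becomes bonded to the carbon with the amide group.

What comes out is `CNC(=O)[C@@H:8]1[N:1](C(C)=O)[N:5](C)[CH2:3][CH2:9]1`. That product holds one five-membered ring. Walk around it and you pass C8, N1, N5, C3 and C9, and then you are back at C8. Three groups stay on their atoms: the acetyl group on N1, the methyl group on N5 and the amide group on C8. C3 and C9 are now both methylene groups of the ring, and C8 is a stereocentre as drawn, with its one hydrogen. What has become of the formal charges on N1 and N5? They are gone: both nitrogens are neutral in the product. The transition state of this step has the exo shape, with the carbonyl of the methylamide group turned s-trans to the C9-C8 double bond.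

Energies are electronic, at B3LYP-D3(BJ)/def2-SVP in the gas phase, counted from the complex of the two partners; how far a bond has come means the share made of its change in Wiberg bond order between the path's two ends. This step's barrier is 10.4 kcal/mol and its reaction energy -37.8 kcal/mol. The saddle point has C3-C9 at 2.22 Å (bond order 0.35) and N1-C8 at 2.36 Å (bond order 0.23). There the two forming bonds have come 29% of their way on the mean; in its class, 120 steps computed alike, the median is 31% and eight of ten lie between 27% and 34%: this step lies inside that span. These steps split at their median reaction energy, -37.5 kcal/mol: the more downhill half has its saddle points at a median of 31%, the other half at 32%: within a point of each other: in this class the two halves do not part; this step is of the more downhill half. Three classes computed alike, in the order of their median reaction energies, each with that median and with the median of how far the bonds have come at its saddle points: this step's class, 120 steps: -37.5 kcal/mol, 31%; a 1,3-dipolar cycloaddition of a diazo compound to an alkene, 657 steps: -23.3 kcal/mol, 34%; an azide-tetrazole ring closure, 382 steps: +0.9 kcal/mol, 36%. Within 4 points of the median of this step's class: there lie eight of ten or more of its steps, and so much a next step of the class has to allow for. At the more reliable ωB97M-V/def2-TZVP the median reaction energy for the 1,3-dipolar cycloaddition of a diazo compound to an alkene would be about -31 kcal/mol in place of -23.3 kcal/mol. At ωB97M-V/def2-TZVP the median reaction energy for the azide-tetrazole ring closure would be about -5 kcal/mol in place of +0.9 kcal/mol, so over half of the steps counted for it are downhill, not uphill.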